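`Br[C:8]([CH:2]=[CH2:6])=[CH2:5].O=[N+]([O-])[C:3]#[C:4]C(F)(F)F`

One position varies: C8, and it carries a bromo, methyl, cyano, phenyl or 4-fluorophenyl group. I take the bromo member as my drawing: `Br[C:8]([CH:2]=[CH2:6])=[CH2:5].O=[N+]([O-])[C:3]#[C:4]C(F)(F)F>>O=[N+]([O-])[C:3]1=[C:4](C(F)(F)F)[CH2:5][C:8](Br)=[CH:2][CH2:6]1`. Two molecules meet here. One is a diene, `[CH2:6]=[CH:2][C:8](=[CH2:5])Br`, with C5 and C6 at its two ends. The other is `O=[N+]([O-])[C:3]#[C:4]C(F)(F)F`, an alkyne with a nitro group on C3 and a trifluoromethyl group on C4. Two bonds form in every member: C6-C3 and C5-C4. The reacting atoms make a ring of six atoms at the transition state. The product is `O=[N+]([O-])[C:3]1=[C:4](C(F)(F)F)[CH2:5][C:8](Br)=[CH:2][CH2:6]1`. As drawn, C2-C8 rises to a double bond, C6-C2 drops to a single bond and C8-C5 drops to a single bond. C3-C4 goes from triple to double.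

Where does the varied group sit? C8 is bonded to C5, one of the atoms taking a new bond. It lies two bonds from C6, along the chain through C2. C8 itself takes no new bond.

I sort the members by the atom that joins the group to C8. In the bromo member it is a bromine atom. In the other four it is a carbon: the methyl carbon in `C=CC(=C)C`, the cyano carbon in `C=CC(=C)C#N`, and a ring carbon in `C=CC(=C)c1ccccc1` and `C=CC(=C)c1ccc(F)cc1`. Those two ring groups differ by one fluorine, on the ring carbon opposite the attachment point.

How high is each barrier, and which other quantity moves with it? I fix the ground for the energies. The setting, unless another is named: electronic energy, ωB97M-V/def2-TZVP//B3LYP-D3(BJ)/def2-SVP, the gas phase, with a barrier measured from the separated molecules.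

I start with two members that differ in the atom on C8: the barrier in electronic energy above the separated molecules at ωB97M-V/def2-TZVP//B3LYP-D3(BJ)/def2-SVP in the gas phase for the methyl member, 8.0 kcal/mol, is lower than that for the bromo member, 9.6 kcal/mol. I put the two ring groups side by side: the barrier in electronic energy above the separated molecules at ωB97M-V/def2-TZVP//B3LYP-D3(BJ)/def2-SVP in the gas phase for the phenyl member, 6.6 kcal/mol, and that for the 4-fluorophenyl member, 7.0 kcal/mol, are about the same. The cyano member remains, and the highest barrier in electronic energy above the separated molecules at ωB97M-V/def2-TZVP//B3LYP-D3(BJ)/def2-SVP in the gas phase in the series is 11.3 kcal/mol, for the cyano member. Across the five I have a range of 4.7 kcal/mol between the lowest and the highest value of the barrier in electronic energy above the separated molecules at ωB97M-V/def2-TZVP//B3LYP-D3(BJ)/def2-SVP in the gas phase in the series.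

Now the reaction energies. I start from a reaction energy for the bromo member of -86.1 kcal/mol in electronic energy between the separate, relaxed molecules of the two sides at ωB97M-V/def2-TZVP//B3LYP-D3(BJ)/def2-SVP in the gas phase. Then comes a reaction energy for the methyl member of -87.3 kcal/mol in electronic energy between the separate, relaxed molecules of the two sides at ωB97M-V/def2-TZVP//B3LYP-D3(BJ)/def2-SVP in the gas phase. Beside it I write a reaction energy for the cyano member of -85.1 kcal/mol in electronic energy between the separate, relaxed molecules of the two sides at ωB97M-V/def2-TZVP//B3LYP-D3(BJ)/def2-SVP in the gas phase. I note a reaction energy for the phenyl member of -87.3 kcal/mol in electronic energy between the separate, relaxed molecules of the two sides at ωB97M-V/def2-TZVP//B3LYP-D3(BJ)/def2-SVP in the gas phase. Finally I take a reaction energy for the 4-fluorophenyl member of -87.2 kcal/mol in electronic energy between the separate, relaxed molecules of the two sides at ωB97M-V/def2-TZVP//B3LYP-D3(BJ)/def2-SVP in the gas phase. Does the reaction energy go along with the barrier here?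

Among the five members, in every pair that differs in both, the lower barrier in electronic energy above the separated molecules at ωB97M-V/def2-TZVP//B3LYP-D3(BJ)/def2-SVP in the gas phase goes with the lower reaction energy between the separate, relaxed molecules of the two sides; in two further pairs the barrier differs though the reaction energy does not.

I turn to the atom next to C8 and its new bond. The optimised structures have C5-C4 measuring 2.32 Å at the transition state of the bromo member, C5-C4 measuring 2.29 Å at the transition state of the methyl member and C5-C4 measuring 2.32 Å at the transition state of the cyano member. The two ring groups have C5-C4 measuring 2.27 Å at the transition state of the phenyl member and C5-C4 measuring 2.25 Å at the transition state of the 4-fluorophenyl member. Does the C5-C4 distance at the transition state go along with the barrier here?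

Among the five members, in every pair that differs in both, the lower barrier in electronic energy above the separated molecules at ωB97M-V/def2-TZVP//B3LYP-D3(BJ)/def2-SVP in the gas phase goes with the shorter C5-C4 distance at the transition state; in four further pairs the barrier differs though that distance does not.

A new kind of number comes next. The charges are IAO charges and the bond orders are of Wiberg's kind, in the IAO basis, at B3LYP-D3(BJ)/def2-SVP.

How far has each new bond come? I take the cyano member. C6-C3 has covered 17% of the way to its product bond order at the transition state of the cyano member, and C5-C4 has covered 24% of the way to its product bond order. I take the 4-fluorophenyl member beside it. C6-C3 has covered 13% of the way to its product bond order at the transition state of the 4-fluorophenyl member, and C5-C4 has covered 27% of the way to its product bond order.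

What charge does C5 carry across the five? In rising order of the charge on C5 at the transition state: the 4-fluorophenyl member, -0.26 e, and the bromo member, -0.26 e, and the methyl member, -0.26 e, and the phenyl member, -0.26 e, about the same; the cyano member, -0.23 e.

Where on the path does the saddle point lie? The transition state is early in all five members.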